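How high is the barrier when these two molecules close a ring, and how far does that figure shift from one setting to another?

Let us start from the drawing, `CC[C:2]#[N+:7][CH2-:9].C[C:4]#[C:5]Br>>CC[C:2]1=[N:7][CH2:9][C:4](C)=[C:5]1Br`, and from the groups on the atoms that react. In the left-hand molecule, three atoms in a row carry the reaction: C2, N7 and C9. C2 bears an ethyl group and is joined to N7 by a triple bond. N7 bears the formal positive charge and has no group of its own beyond its two neighbours. C9 is a methylene carbon with the formal negative charge, joined to N7 by a single bond. In the alkyne, C4 and C5 are the two carbons of the triple bond: C4 bears a methyl group and C5 bears a bromine atom.

Now read across to the product. C2 is bonded to C5, the carbon with the bromine, and C9 is bonded to C4, the carbon with the methyl group. So C2-C5 forms and C9-C4 forms, both in the same step, and C4-C5 drops to a double bond. Nothing breaks as drawn: the ethyl group stays on C2, the methyl group on C4 and the bromine on C5. The product holds a five-membered ring of one nitrogen and four carbons. Three of those ring atoms come from the left-hand molecule and two from the alkyne. Going round it, C2 is double-bonded to N7, N7 is single-bonded to C9, C9 is single-bonded to C4, C4 is double-bonded to C5, and C5 is single-bonded back to C2. The formal charges of the left-hand molecule are gone in the product, which is drawn neutral. Between these two drawings lies one saddle point, and that is the structure your question is about.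

No structure was relaxed in a solvent: each number there rests on single points at the gas-phase geometries and is set against the gas phase; energies are electronic, at B3LYP-D3(BJ)/def2-SVP, the barrier counted from the complex of the two partners; 0.5 kcal/mol or less counts as about the same. For this step the calculation finds a barrier of 11.8 kcal/mol in the gas phase. The conductor-like model lowers the barrier by 0.4 kcal/mol in acetonitrile and lowers it by 0.2 kcal/mol in toluene: both count as about the same as in the gas phase. SMD lowers the barrier by 0.6 kcal/mol in acetonitrile and lowers it by 0.2 kcal/mol in toluene: the second counts as about the same as in the gas phase. The conductor-like model and SMD lie within 0.5 kcal/mol of each other in the barrier, for each solvent. Charges are IAO charges. The labelled atoms are C2, N7 and C9 of the left-hand molecule and C4 and C5 of the alkyne: C2-C5 and C9-C4 form at them, and C4-C5 drops to a double bond. At the transition state the labelled atoms bear about as much charge, signs aside, as at the reactant end of the path. Take 100 steps computed alike whose labelled atoms bear about as much charge, signs aside, at the transition state: acetonitrile in the conductor-like model lowers the barrier in 51 of them, leaves it about the same in 33 and raises it in 16; this step is among the 33 with about the same barrier; in SMD acetonitrile lowers this step's barrier.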